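Let us look at what the drawing puts on and next to the reacting atoms: `CCC(=O)/[CH:5]=[S+:4]/[O-:6].CS[CH:7]=[CH2:8]>>CCC(=O)[C@@H:5]1[S:4][O:6][CH2:8][C@H:7]1SC`. On the left, C5 carries one hydrogen and the carbonyl group of an ethyl ketone, and it is doubly bonded to S4. S4 bears a formal plus charge and is bonded to O6, which bears a formal minus charge. In the other molecule, C7 carries the methylthio group, and C8 is a bare methylene end. On the right, C5, S4, O6, C8 and C7 make a five-membered ring, with the carbonyl group and the methylthio group on neighbouring ring carbons. Two bonds form: C5-C7 joins the two substituted carbons, and O6-C8 closes the ring. C5-S4 drops to a single bond, and C7-C8 drops to a single bond.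

The step drawn here, read from left to right, is a 1,3-dipolar cycloaddition of a sulfine (a thiocarbonyl oxide) to an alkene. This sulfine has two forms, and this step starts from the one with the larger group on carbon across from the oxygen; its barrier and reaction energy count from that form alone.

The saddle point and the minima on both sides were optimised at B3LYP-D3(BJ)/def2-SVP, and every other level here is a single point on those structures. At the saddle point the reacting atoms form a ring of five atoms; the approach is exo, and the ketone's carbonyl group is s-cis to the reacting C5-S4 double bond. How high is the barrier, how much energy does the step release, and how far do those two numbers differ from level to level? What follows is electronic energy at B3LYP-D3(BJ)/def2-SVP in the gas phase, with each barrier counted from the separated molecules, wherever nothing else is named. We begin with the geometry's own level, which gives a 10.2 kcal/mol barrier at B3LYP-D3(BJ)/def2-SVP in the gas phase, in electronic energy, above the separated molecules. Beside that barrier we write a reaction energy of -42.7 kcal/mol at B3LYP-D3(BJ)/def2-SVP in the gas phase, in electronic energy, between the separate, relaxed molecules of the two sides.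

Next we keep the functional and take another basis set, and the calculation has a 19.4 kcal/mol barrier at B3LYP-D3(BJ)/def2-TZVP//B3LYP-D3(BJ)/def2-SVP in the gas phase, in electronic energy, above the separated molecules. Its companion on the board is a reaction energy of -25.2 kcal/mol at B3LYP-D3(BJ)/def2-TZVP//B3LYP-D3(BJ)/def2-SVP in the gas phase, in electronic energy, between the separate, relaxed molecules of the two sides. Going from B3LYP-D3(BJ)/def2-SVP to B3LYP-D3(BJ)/def2-TZVP//B3LYP-D3(BJ)/def2-SVP, in electronic energy in the gas phase, raises the barrier, counted from the separated molecules, by 9.2 kcal/mol.

Now a second functional, on the basis set we started from: here we find a 10.2 kcal/mol barrier at PBE0-D3(BJ)/def2-SVP//B3LYP-D3(BJ)/def2-SVP in the gas phase, in electronic energy, above the separated molecules, alongside a reaction energy of -49.9 kcal/mol at PBE0-D3(BJ)/def2-SVP//B3LYP-D3(BJ)/def2-SVP in the gas phase, in electronic energy, between the separate, relaxed molecules of the two sides. Going from B3LYP-D3(BJ)/def2-SVP to PBE0-D3(BJ)/def2-SVP//B3LYP-D3(BJ)/def2-SVP, in electronic energy in the gas phase, moves the barrier, counted from the separated molecules, by 0.0 kcal/mol: the two values count as about the same. That second functional also comes with the other basis set, where the same structures yield an 18.7 kcal/mol barrier at PBE0-D3(BJ)/def2-TZVP//B3LYP-D3(BJ)/def2-SVP in the gas phase, in electronic energy, above the separated molecules. Next to it we put a reaction energy of -33.6 kcal/mol at PBE0-D3(BJ)/def2-TZVP//B3LYP-D3(BJ)/def2-SVP in the gas phase, in electronic energy, between the separate, relaxed molecules of the two sides. Going from B3LYP-D3(BJ)/def2-SVP to PBE0-D3(BJ)/def2-TZVP//B3LYP-D3(BJ)/def2-SVP, in electronic energy in the gas phase, raises the barrier, counted from the separated molecules, by 8.5 kcal/mol.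

The third functional comes with two basis sets. With the first of them, the computed values are a 19.3 kcal/mol barrier at ωB97X-D/6-311+G(d,p)//B3LYP-D3(BJ)/def2-SVP in the gas phase, in electronic energy, above the separated molecules and a reaction energy of -41.2 kcal/mol at ωB97X-D/6-311+G(d,p)//B3LYP-D3(BJ)/def2-SVP in the gas phase, in electronic energy, between the separate, relaxed molecules of the two sides. Going from B3LYP-D3(BJ)/def2-SVP to ωB97X-D/6-311+G(d,p)//B3LYP-D3(BJ)/def2-SVP, in electronic energy in the gas phase, raises the barrier, counted from the separated molecules, by 9.1 kcal/mol. With the second, we write down a 26.2 kcal/mol barrier at ωB97X-D/def2-TZVP//B3LYP-D3(BJ)/def2-SVP in the gas phase, in electronic energy, above the separated molecules and a reaction energy of -30.2 kcal/mol at ωB97X-D/def2-TZVP//B3LYP-D3(BJ)/def2-SVP in the gas phase, in electronic energy, between the separate, relaxed molecules of the two sides. Going from B3LYP-D3(BJ)/def2-SVP to ωB97X-D/def2-TZVP//B3LYP-D3(BJ)/def2-SVP, in electronic energy in the gas phase, raises the barrier, counted from the separated molecules, by 16.0 kcal/mol.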